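Start with what sits at the reacting atoms in this reaction: `CC(=O)O[CH2:1][C:3]1([N+:6](=[O:4])[O-:5])CCCC1>>CC(=O)O[CH:1]=[C:3]1CCCC1.[N:6](=[O:4])[OH:5]`. As drawn, from left to right, this step is a five-centre loss of nitrous acid from a nitroalkane. What does C3 carry? C3 is a carbon of a cyclopentane ring, and it bears the nitro group through C3-N6 and the carbon C1 outside the ring; it has no hydrogen. And C1? C1 is a methylene carbon, joined to C3, to the single-bonded oxygen of the ester group and to two hydrogens, one of them H1. In the nitro group, N6 carries the formal plus charge and O5 the formal minus charge. Which bonds change? H1-C1 breaks, C3-N6 breaks, and H1-O5 forms. What is new in the products? C1-C3 rises to a double bond in `CC(=O)O[CH:1]=[C:3]1CCCC1`, with C1 now bearing the ester oxygen and one hydrogen, and C3 bearing nothing beyond C1 and its two ring neighbours. The other product, `[O:4]=[N:6][OH:5]`, has the former H1 on O5 and carries no formal charges. Measured from the reactant at its lowest located minimum, the two barriers share one level, B3LYP-D3(BJ)/def2-SVP in the gas phase, which also gave geometries and harmonic frequencies; in this class one molecule passes through the saddle point. Vibrations keep half a quantum each even at absolute zero: the zero-point energy; its change on the way to the saddle point goes into the barrier. With zero-point energy the barrier of this step reads 38.3 kcal/mol, in electronic energy 43.9 kcal/mol: they differ by the correction, -5.6 kcal/mol. In the 94 steps counted for this class the median correction is -5.3 kcal/mol, four in five from -5.5 kcal/mol to -4.9 kcal/mol; this step's correction lies under that range. With only the electronic barrier of a further step in hand: take off 5.3 kcal/mol, keep 0.4 kcal/mol as margin; at least four of five counted steps lay inside. What the median correction gives here, 38.6 kcal/mol, misses the computed 38.3 kcal/mol by 0.3 kcal/mol: inside the margin; the margin is the longer of that range's two sides from the median, so a step beyond the end nearer the median can still lie inside it.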